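Notes to self on this step. I start from the forecaster's view. It could see the structures, the bonds that change, the level and the medium. The calculation's numbers stayed out of its sight.

The step as drawn: `COc1ccc([C:2]2=[CH:6][CH2:7][S:9](=O)(=O)[C@H:5]2C)cc1>>COc1ccc(/[C:2]([CH:6]=[CH2:7])=[CH:5]\C)cc1.O=[S:9]=O`. As drawn, from left to right, this step is a cheletropic loss of sulfur dioxide from a 3-sulfolene to a diene.

Reading the drawing: the sulfone ring of the reactant has five members. S9 carries two oxygens and is bonded to C7, a methylene end, and to C5, which bears a methyl group. C2 bears the methoxyphenyl ring and is double-bonded to C6. C7-S9 and C5-S9 break, C7-C6 rises to a double bond, C2-C5 rises to a double bond, and C6-C2 drops to a single bond. Sulfur dioxide leaves; C7, C6, C2 and C5 remain as the diene.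

The forecaster reasoned that C5, a secondary carbon, would have the weaker bond to sulfur. It reasoned that the C5 end of the new diene would also stabilize early through conjugation with the aryl ring on C2. The forecaster concluded that C5-S9 would be stretched clearly beyond C7-S9 at the transition state. The forecaster argued that both carbon-sulfur bonds would have to loosen before the conjugation paid back. The aryl group and the methyl group should each trim the barrier somewhat by supporting the forming diene. The forecaster pictured the breaking bonds stretched yet short of full separation; it judged the transition state central.

Now the calculation. Barriers are counted from the minimum at the reactant end of the path; unless something else is named they are given in electronic energy, in the gas phase, at ωB97M-V/def2-TZVP//B3LYP-D3(BJ)/def2-SVP. The calculation gives a barrier of 32.6 kcal/mol in electronic energy above the minimum at the reactant end of the path at ωB97M-V/def2-TZVP//B3LYP-D3(BJ)/def2-SVP in the gas phase. The blind forecast of 33.0 kcal/mol for the barrier in electronic energy above the minimum at the reactant end of the path at ωB97M-V/def2-TZVP//B3LYP-D3(BJ)/def2-SVP in the gas phase lies 0.4 kcal/mol over the calculated value and counts as a hit. The step as a whole comes with a reaction energy of 15.3 kcal/mol in electronic energy between the minima at the two ends of the path at ωB97M-V/def2-TZVP//B3LYP-D3(BJ)/def2-SVP in the gas phase.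

Next, the two carbon-sulfur bonds. On the methylene side the optimised structures show a C7-S9 distance of 1.84 Å at the reactant end of the path and a C7-S9 distance of 2.39 Å at the transition state. The forecast of 2.25 Å for C7-S9 is 0.14 Å shorter than the calculated value and counts as a hit. The side with the methyl group has a C5-S9 distance of 1.86 Å at the reactant end of the path and a C5-S9 distance of 2.18 Å at the transition state. The forecast of 2.55 Å for C5-S9 is 0.37 Å longer than the calculated value. The forecast that C5-S9 would be stretched clearly beyond C7-S9 does not hold: C7-S9 is the longer bond at the transition state.

The saddle point itself has a single imaginary frequency of 290i cm-1. Of the stretching of the two breaking bonds in the imaginary mode, C7-S9 makes up 61%. Along the path the bonds change in one stage.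

Bond orders are Wiberg bond orders in the IAO basis and charges are IAO charges, at B3LYP-D3(BJ)/def2-SVP. Among the carbons of the diene, the saddle point has a bond order of 1.42 for C7-C6 at the transition state, a bond order of 1.26 for C2-C5 and a bond order of 1.45 for C6-C2. Among the charges stand S9 with a charge of 1.90 e at the reactant end of the path and S9 with a charge of 1.52 e at the transition state.

How far have the two breaking bonds come? The bond order of C5-S9 at the transition state, 0.42, is larger than that of C7-S9, 0.31. C7-S9 stands at 60% of its change in bond order at the transition state, and C5-S9 stands at 46% of its change in bond order. On average the two breaking bonds stand at 53% of their change in bond order. For this pair the calculation has a synchronicity of 0.87 at the transition state. The blind forecast that the transition state would be central holds: this is a central transition state.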